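In `COc1ccc([C:8]#[N+:2][N-:1]C)cc1.C[C:4]#[CH:9]>>COc1ccc(-[c:8]2[n:2][n:1](C)[c:4](C)[cH:9]2)cc1`, C8 carries a benzene ring with a methoxy group para to the point of attachment, N2 next to it is bonded only to C8 and N1, and N1 carries a methyl group. As drawn, N2 has a positive formal charge and N1 a negative one. On the other partner, C4 bears a methyl group and C9 a hydrogen. C8 and N2 are drawn with a triple bond between them, and so are C4 and C9.

As drawn, from left to right, this step is a 1,3-dipolar cycloaddition of a nitrile imine to an alkyne.

Two bonds form, C8-C9 and N1-C4, and the drawn product holds a ring of five atoms, with the aryl group on C8 and methyl groups on N1 and C4. At the saddle point, the reacting atoms form a ring of five atoms. This structure and the minima on both sides were optimised at B3LYP-D3(BJ)/def2-SVP in gas phase, and every other level here is a single point on those structures. How high is the barrier at each level? And how far does each number lie from that of the geometry's own level?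

Unless something else is named, an energy here is an electronic energy at B3LYP-D3(BJ)/def2-SVP in the gas phase and a barrier is counted from the complex of the two partners. For the geometry's own level, the calculation gives a 9.6 kcal/mol barrier in electronic energy above the complex of the two partners at B3LYP-D3(BJ)/def2-SVP in the gas phase. The first single point yields an 8.5 kcal/mol barrier in electronic energy above the complex of the two partners at B3LYP-D3(BJ)/6-31G(d)//B3LYP-D3(BJ)/def2-SVP in the gas phase. The second has a 10.7 kcal/mol barrier in electronic energy above the complex of the two partners at B3LYP-D3(BJ)/def2-TZVP//B3LYP-D3(BJ)/def2-SVP in the gas phase. Turning to the other functional, the third single point brings a 12.1 kcal/mol barrier in electronic energy above the complex of the two partners at M06-2X/6-311+G(d,p)//B3LYP-D3(BJ)/def2-SVP in the gas phase. The fourth comes out with a 12.9 kcal/mol barrier in electronic energy above the complex of the two partners at M06-2X/def2-TZVP//B3LYP-D3(BJ)/def2-SVP in the gas phase.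

Now the reaction energies, in the same order of levels. The geometry's own level has a reaction energy that comes to -105.5 kcal/mol in electronic energy between the minima at the two ends of the path at B3LYP-D3(BJ)/def2-SVP in the gas phase. Next stands a reaction energy that comes to -105.6 kcal/mol in electronic energy between the minima at the two ends of the path at B3LYP-D3(BJ)/6-31G(d)//B3LYP-D3(BJ)/def2-SVP in the gas phase. The following entry is a reaction energy that comes to -98.2 kcal/mol in electronic energy between the minima at the two ends of the path at B3LYP-D3(BJ)/def2-TZVP//B3LYP-D3(BJ)/def2-SVP in the gas phase. With the other functional, the step shows a reaction energy that comes to -106.4 kcal/mol in electronic energy between the minima at the two ends of the path at M06-2X/6-311+G(d,p)//B3LYP-D3(BJ)/def2-SVP in the gas phase. The series closes with a reaction energy that comes to -105.6 kcal/mol in electronic energy between the minima at the two ends of the path at M06-2X/def2-TZVP//B3LYP-D3(BJ)/def2-SVP in the gas phase.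

What remains is the distance of the barriers from the geometry's own level, taken in the same order. Going from B3LYP-D3(BJ)/def2-SVP to B3LYP-D3(BJ)/6-31G(d)//B3LYP-D3(BJ)/def2-SVP, in electronic energy in the gas phase, lowers the barrier, counted from the complex of the two partners, by 1.1 kcal/mol. With the other functional, going from B3LYP-D3(BJ)/def2-SVP to M06-2X/6-311+G(d,p)//B3LYP-D3(BJ)/def2-SVP, in electronic energy in the gas phase, raises the barrier, counted from the complex of the two partners, by 2.5 kcal/mol. For the last of the levels, going from B3LYP-D3(BJ)/def2-SVP to M06-2X/def2-TZVP//B3LYP-D3(BJ)/def2-SVP, in electronic energy in the gas phase, raises the barrier, counted from the complex of the two partners, by 3.3 kcal/mol.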